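In `CO[c:5]1[cH:3][cH:9]o[cH:2]1.FC(F)C[CH:7]=[O:1]>>CO[C:5]1=[CH:3][C@@H:9]2O[C@H:2]1[O:1][C@H:7]2CC(F)F`, the furan ring carries a methoxy group on C5. C5 is bonded to C2, one of the two ring carbons attached to the ring oxygen, and the other such carbon, C9, is bonded to C3. The aldehyde carbon C7 bears a chain that ends in a carbon with two fluorines. The step drawn here, read from left to right, is a hetero-Diels-Alder reaction of a diene with a heterodienophile. The new bonds are C9-C7 and C2-O1. C7-O1 drops to a single bond and C3-C5 rises to a double bond. At the exo transition state, the reacting atoms form a ring of six atoms.

From the structures one would expect the methoxy group to push density toward C2. The difluoroethyl chain should lower the energy of the carbonyl. The two partners should then be matched in polarity. The forecaster reasoned that the furan would be a reluctant diene because it would have to sacrifice the stabilisation of its ring. The forecaster judged the carbonyl to be sluggish because its strong pi bond would be traded for a carbon-oxygen bond that would give back less than a carbon-carbon bond. The forecaster argued that the lost ring stabilisation and the conversion of the carbonyl into an ether carbon would nearly cancel the gain from the two new bonds. It expected the enol ether to tip the balance slightly toward the product.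

How high is the climb to the saddle point? What follows is electronic energy at ωB97M-V/def2-TZVP on geometries from B3LYP-D3(BJ)/def2-SVP in the gas phase, with each barrier counted from the separated molecules, wherever nothing else is named. The step has a 22.5 kcal/mol barrier at ωB97M-V/def2-TZVP//B3LYP-D3(BJ)/def2-SVP in the gas phase, in electronic energy, above the separated molecules. As to the height of that climb, the blind forecast of 29.0 kcal/mol for the barrier in electronic energy above the separated molecules at ωB97M-V/def2-TZVP//B3LYP-D3(BJ)/def2-SVP in the gas phase came out 6.5 kcal/mol too high.

The complex that the partners form offers a second zero, and from it the calculation gives a 29.5 kcal/mol barrier at ωB97M-V/def2-TZVP//B3LYP-D3(BJ)/def2-SVP in the gas phase, in electronic energy, above the complex of the two partners. How far apart do the two zeros lie? Counted from the complex of the two partners the barrier in electronic energy at B3LYP-D3(BJ)/def2-SVP in the gas phase is 9.2 kcal/mol higher than counted from the separated molecules. One caution: in a basis of this size each partner borrows the other's basis functions once the two are close, which lowers the complex and the transition state by a few kcal/mol against the separated molecules (basis-set superposition).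

Next the method changes while the geometries stay as they are. The barrier in electronic energy above the separated molecules in the gas phase, always with the saddle point and the minima on both sides as optimised at B3LYP-D3(BJ)/def2-SVP, comes to 20.5 kcal/mol at B3LYP-D3(BJ)/def2-SVP, 25.1 kcal/mol at B3LYP/6-31G(d), 24.8 kcal/mol at ωB97X-D/def2-TZVP and 22.5 kcal/mol at ωB97M-V/def2-TZVP. In electronic energy in the gas phase, the change from B3LYP-D3(BJ)/def2-SVP to B3LYP/6-31G(d)//B3LYP-D3(BJ)/def2-SVP raises the barrier, counted from the separated molecules, by 4.6 kcal/mol. In electronic energy in the gas phase, the change from B3LYP-D3(BJ)/def2-SVP to ωB97X-D/def2-TZVP//B3LYP-D3(BJ)/def2-SVP raises the barrier, counted from the separated molecules, by 4.3 kcal/mol.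

One variation remains. At B3LYP-D3(BJ)/def2-SVP, in electronic energy, a conductor-like polarizable continuum model of acetonitrile in place of the gas phase moves the barrier, counted from the separated molecules, by 0.9 kcal/mol: the two values count as about the same. At B3LYP-D3(BJ)/def2-SVP, in electronic energy, the SMD (solvation model based on density) continuum model of acetonitrile in place of the gas phase moves the barrier, counted from the separated molecules, by 0.6 kcal/mol: the two values count as about the same. At B3LYP-D3(BJ)/def2-SVP, in electronic energy, a conductor-like polarizable continuum model of toluene in place of the gas phase moves the barrier, counted from the separated molecules, by 0.5 kcal/mol: the two values count as about the same. At B3LYP-D3(BJ)/def2-SVP, in electronic energy, the SMD (solvation model based on density) continuum model of toluene in place of the gas phase moves the barrier, counted from the separated molecules, by 0.3 kcal/mol: the two values count as about the same.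

Where does the step lead? The step ends with a -6.9 kcal/mol reaction energy at ωB97M-V/def2-TZVP//B3LYP-D3(BJ)/def2-SVP in the gas phase, in electronic energy, between the separate, relaxed molecules of the two sides. The path has a 4.0 kcal/mol reaction energy at ωB97M-V/def2-TZVP//B3LYP-D3(BJ)/def2-SVP in the gas phase, in electronic energy, between the minima at the two ends of the path. The path also has a 10.2 kcal/mol reaction energy at B3LYP-D3(BJ)/def2-SVP in the gas phase, in electronic energy, between the minima at the two ends of the path. The blind forecast of -7.0 kcal/mol for the reaction energy in electronic energy between the separate, relaxed molecules of the two sides at ωB97M-V/def2-TZVP//B3LYP-D3(BJ)/def2-SVP in the gas phase came out 0.1 kcal/mol too low, which counts as a hit.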